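`CC(=O)O/[CH:6]=[CH:4]/[CH2:5][SiH:1](C)C`

Si1-C6 has to form and Si1-C5 has to break in `CC(=O)O/[CH:6]=[CH:4]/[CH2:5][SiH:1](C)C>>CC(=O)O[C@H:6]([CH:4]=[CH2:5])[SiH:1](C)C`.

The step drawn here, read from left to right, is a 1,3-silyl shift of an allylsilane.

On the left, the silicon atom, with its two methyl groups and its hydrogen, is bonded to the methylene carbon C5, and C6 carries the acetoxy group at the other end of the chain C5, C4, C6. On the right, the silicon atom is bonded to C6, which now bears the silicon atom, the acetoxy oxygen, a hydrogen and C4, and is drawn with a defined configuration. C5-C4 rises to a double bond, and C4-C6 drops to a single bond. The silicon atom has thus moved from one end of the three-carbon chain to the other.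

How high does the saddle point between these two structures stand? What follows is electronic energy at ωB97M-V/def2-TZVP on geometries from B3LYP-D3(BJ)/def2-SVP in the gas phase wherever nothing else is named, with each barrier counted from the reactant at its lowest located minimum. The step faces a barrier in electronic energy above the reactant at its lowest located minimum at ωB97M-V/def2-TZVP//B3LYP-D3(BJ)/def2-SVP in the gas phase that comes to 53.8 kcal/mol.

What becomes of that number when the structures stay as they are and only the level of theory is exchanged? Keeping the structures of the saddle point and of the minima on both sides as B3LYP-D3(BJ)/def2-SVP gave them, the barrier in electronic energy above the reactant at its lowest located minimum in the gas phase is 54.6 kcal/mol at B3LYP-D3(BJ)/def2-SVP, 52.6 kcal/mol at M06-2X/def2-TZVP, 52.7 kcal/mol at PBE0-D3(BJ)/def2-SVP, 56.5 kcal/mol at ωB97X-D/def2-SVP and 53.8 kcal/mol at ωB97M-V/def2-TZVP.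

In which direction, and by how much, does each of the other levels move the number away from the one that supplied the geometries? In the calculation, set against B3LYP-D3(BJ)/def2-SVP, M06-2X/def2-TZVP//B3LYP-D3(BJ)/def2-SVP lowers the barrier, counted from the reactant at its lowest located minimum, by 2.0 kcal/mol, both in electronic energy in the gas phase. Next in the comparison, set against B3LYP-D3(BJ)/def2-SVP, PBE0-D3(BJ)/def2-SVP//B3LYP-D3(BJ)/def2-SVP lowers the barrier, counted from the reactant at its lowest located minimum, by 1.9 kcal/mol, both in electronic energy in the gas phase. Last in the series, set against B3LYP-D3(BJ)/def2-SVP, ωB97X-D/def2-SVP//B3LYP-D3(BJ)/def2-SVP raises the barrier, counted from the reactant at its lowest located minimum, by 1.9 kcal/mol, both in electronic energy in the gas phase.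

Where does the step lead once the saddle point is passed? The two minima show a reaction energy in electronic energy between the minima at the two ends of the path at ωB97M-V/def2-TZVP//B3LYP-D3(BJ)/def2-SVP in the gas phase that comes to 0.9 kcal/mol. They also show a reaction energy in electronic energy between the minima at the two ends of the path at B3LYP-D3(BJ)/def2-SVP in the gas phase that comes to 2.1 kcal/mol.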